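Four paths leave from the same two molecules, the diene `Cl[C:5]1=[CH:9]C[CH:8]=[CH:3]1` and the dienophile `COC(OC)/[CH:2]=[N:4]/C`. The diene is a ring of five carbons with chlorine on C5. Its two ends are C9, joined to C5, and C8, joined to C3. The dienophile carries the dimethoxymethyl group on C2 and a methyl group on N4. Two bonds form on each path, and the paths part over which end of the diene takes which atom of the dienophile.

On the meta paths, C9-C2 and C8-N4 form, as in the endo meta reaction `Cl[C:5]1=[CH:9]C[CH:8]=[CH:3]1.COC(OC)/[CH:2]=[N:4]/C>>COC(OC)[C@@H:2]1[C@H:9]2C[C@H:8]([CH:3]=[C:5]2Cl)[N:4]1C`. The para paths swap the partners: C8-C2 and C9-N4 form, as in the endo para reaction `Cl[C:5]1=[CH:9]C[CH:8]=[CH:3]1.COC(OC)/[CH:2]=[N:4]/C>>COC(OC)[C@H:2]1[C@@H:8]2C[C@@H:9]([C:5](Cl)=[CH:3]2)[N:4]1C`. In either orientation C2-N4 drops to a single bond, C9-C5 and C3-C8 drop to single bonds, and C5-C3 rises to a double bond, with the chlorine still on C5.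

Each orientation also comes under two names, endo and exo. An exo path makes the bonds of its endo partner and ends in a different stereoisomer: the exo meta path gives `COC(OC)[C@H]1[C@H]2C[C@H](C=C2Cl)N1C`, and the exo para path gives `COC(OC)[C@H]1[C@@H]2C=C(Cl)[C@@H](C2)N1C`. On all four paths the reacting atoms form a ring of six atoms at the transition state. Two questions stay open: what happens to the new bonds on the way to each transition state, and how high is each barrier?

How far have the new bonds come? The bond orders are of Wiberg's kind, in the IAO basis, at B3LYP-D3(BJ)/def2-SVP. Begin with the endo meta saddle point, the one drawn above. C9-C2 has covered 47% of the way to its product bond order at the transition state of the endo meta path, and C8-N4 has covered 38% of the way to its product bond order. As a pair, the two forming bonds have made 43% of their change in bond order on average.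

Its para partner joins the atoms the other way round. C8-C2 has covered 47% of the way to its product bond order at the transition state of the endo para path, and C9-N4 has covered 40% of the way to its product bond order. For this pair, the two forming bonds have made 44% of their change in bond order on average.

Now the exo saddle points, again with the meta orientation leading off. C9-C2 has covered 47% of the way to its product bond order at the transition state of the exo meta path, and C8-N4 has covered 39% of the way to its product bond order. Here the two forming bonds have made 43% of their change in bond order on average.

The last of the four is the exo para saddle point. C8-C2 has covered 44% of the way to its product bond order at the transition state of the exo para path, and C9-N4 has covered 40% of the way to its product bond order. Here the two forming bonds have made 42% of their change in bond order on average.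

How high, then, is each barrier? For the heights, unless something else is named, barriers are counted from the separated molecules and given in electronic energy, in the gas phase, at ωB97M-V/def2-TZVP//B3LYP-D3(BJ)/def2-SVP. In rising order of the barrier in electronic energy above the separated molecules at ωB97M-V/def2-TZVP//B3LYP-D3(BJ)/def2-SVP in the gas phase: the exo para path, 22.2 kcal/mol, and the exo meta path, 22.5 kcal/mol, and the endo meta path, 23.1 kcal/mol, about the same; the endo para path, 24.3 kcal/mol.

What of the two exo paths, which share a shape and differ in orientation? The barrier in electronic energy above the separated molecules at ωB97M-V/def2-TZVP//B3LYP-D3(BJ)/def2-SVP in the gas phase of the exo meta path and that of the exo para path lie 0.3 kcal/mol apart, which counts as about the same. The exo para path and the exo meta path lie too close to name a winner.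

The two endo paths stand beside the exo para path next. The barrier in electronic energy above the separated molecules at ωB97M-V/def2-TZVP//B3LYP-D3(BJ)/def2-SVP in the gas phase of the endo meta path and that of the exo para path lie 0.9 kcal/mol apart, which counts as about the same. Then the barrier in electronic energy above the separated molecules at ωB97M-V/def2-TZVP//B3LYP-D3(BJ)/def2-SVP in the gas phase of the endo para path lies 2.1 kcal/mol above that of the exo para path. Over the four paths the calculation has a range of 2.1 kcal/mol between the lowest and the highest value of the barrier in electronic energy above the separated molecules at ωB97M-V/def2-TZVP//B3LYP-D3(BJ)/def2-SVP in the gas phase in the series.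

What sets the transition states apart? The question begins with their place along the path, and there the transition state is central in all four paths. Within the exo para saddle point, at the transition state of the exo para path, C8-C2 and C9-N4 are about equally far along.

The balance between the two new bonds also has a number on each path. The endo saddle points show a synchronicity of 0.89 at the transition state of the endo meta path and a synchronicity of 0.92 at the transition state of the endo para path. The exo saddle points show a synchronicity of 0.90 at the transition state of the exo meta path and a synchronicity of 0.95 at the transition state of the exo para path.

Each path also ends somewhere, in its own product. The four products are taken in the order of the opening. The calculation has a reaction energy of -21.6 kcal/mol in electronic energy between the separate, relaxed molecules of the two sides at ωB97M-V/def2-TZVP//B3LYP-D3(BJ)/def2-SVP in the gas phase on the endo meta path. Next comes a reaction energy of -20.9 kcal/mol in electronic energy between the separate, relaxed molecules of the two sides at ωB97M-V/def2-TZVP//B3LYP-D3(BJ)/def2-SVP in the gas phase on the endo para path. Then comes a reaction energy of -22.4 kcal/mol in electronic energy between the separate, relaxed molecules of the two sides at ωB97M-V/def2-TZVP//B3LYP-D3(BJ)/def2-SVP in the gas phase on the exo meta path. The fourth product comes with a reaction energy of -22.9 kcal/mol in electronic energy between the separate, relaxed molecules of the two sides at ωB97M-V/def2-TZVP//B3LYP-D3(BJ)/def2-SVP in the gas phase on the exo para path.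

One further set of barriers comes from the calculation that made the geometries, and the reader can lay it beside the row above. It has a barrier of 17.2 kcal/mol in electronic energy above the separated molecules at B3LYP-D3(BJ)/def2-SVP in the gas phase on the endo meta path. Next to that stands a barrier of 19.2 kcal/mol in electronic energy above the separated molecules at B3LYP-D3(BJ)/def2-SVP in the gas phase on the endo para path. Then comes a barrier of 16.1 kcal/mol in electronic energy above the separated molecules at B3LYP-D3(BJ)/def2-SVP in the gas phase on the exo meta path. The set closes with a barrier of 16.5 kcal/mol in electronic energy above the separated molecules at B3LYP-D3(BJ)/def2-SVP in the gas phase on the exo para path.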